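Which groups sit on or next to the reacting atoms? In the reactant, `CO[C:8](=[S:9])[O:5][c:4]1ccc(-c2ccccc2F)cc1`, the central carbon C8 carries a methoxy group, a double bond to S9 and a single bond to O5, and O5 links C8 to the ring carbon C4. The product is `CO[C:8]([S:9][c:4]1ccc(-c2ccccc2F)cc1)=[O:5]`. Reactant and product are neutral as drawn, and they are isomers. As drawn, from left to right, this step is a 1,3 shift of an aryl group from oxygen to sulfur in O-aryl thiono compounds.

What is the aryl group at C4? C4 belongs to a benzene ring, and both of its ring neighbours are unsubstituted carbons. The ring carbon para to C4 carries a second benzene ring. That second ring has a fluorine on the carbon next to the link between the two rings.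

How are the heteroatoms bonded in each molecule? In the reactant, S9 is a terminal atom bonded to C8 alone, and O5 has two neighbours, C8 and C4. In the product, O5 is the terminal atom, bonded to C8 alone, and S9 has two neighbours, C8 and C4.

Which bonds are new on the product side, and which are gone? C4-S9 forms, a new bond between the ring carbon and sulfur. C4-O5 breaks. C8-S9 drops to a single bond, and O5-C8 rises to a double bond.

Where do the new bond and the lost bond lie relative to each other? O5 and S9 are both bonded to C8 on each side, so these two bonds stand at the two ends of the three-atom unit O5, C8, S9.

The geometries come from B3LYP-D3(BJ)/def2-SVP and stay the same at both levels; each reaction energy is taken between the reactant and the product, each at its lowest located minimum; the comparison is of electronic energies in the gas phase. For this step the calculation gives a reaction energy of -13.0 kcal/mol at B3LYP-D3(BJ)/def2-SVP and of -14.8 kcal/mol at ωB97M-V/def2-TZVP; the shift is -1.8 kcal/mol. Within the class, over 253 counted steps, the shift has a median of -1.4 kcal/mol, eight of ten from -1.9 kcal/mol to -1.0 kcal/mol; this step is among those counted and lies inside that span. For a further step in this class, the estimate of the reaction energy at ωB97M-V/def2-TZVP is the value at B3LYP-D3(BJ)/def2-SVP less 1.4 kcal/mol, with a margin of 0.5 kcal/mol, that span's farthest reach from its median; it is the shift's spread that the margin measures: how near either level comes to the true value is another matter. On this step: -13.0 kcal/mol less 1.4 kcal/mol gives -14.4 kcal/mol; the calculation at ωB97M-V/def2-TZVP has -14.8 kcal/mol; the difference, 0.4 kcal/mol, is inside the margin; if the 1.4 kcal/mol is left out, the gap comes to 1.8 kcal/mol.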